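I take the step as drawn: `C(C(CCn1cnc2c[c:9](c(Cl)nc12)[Cl:7])COC(=O)C)OC(=O)C.C[S-:5]>>C(C(CCn1cnc2c[c:9]([S:5]C)c(Cl)nc21)COC(=O)C)OC(=O)C.[Cl-:7]`. The forecaster reasoned that the position of C9 mattered most. What happens here is an attack of an anion on a halogen-bearing aromatic carbon.

I read the drawing for myself. C9-S5 forms. C9-Cl7 breaks. The substrate carries a second chlorine on the next ring carbon, and that one stays. The side chain with its two ester groups stays too.

Back to the forecaster. It reasoned that C9 stood beta to the pyridine nitrogen. It thought this nitrogen could not take the charge directly. It expected only moderate activation of the ring through induction. The forecaster argued that the neighbouring chlorine would help and would not match a true aza-activated position. It expected the soft thiolate and the good leaving group to give a transition state with the sulfur well bonded and the chlorine stretched.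

Then the climb. The forecaster judged that the binding of the two partners would give no help. It thought contacts with polarised hydrogens might hold the thiolate tighter still. It then named a figure for the barrier. It guessed a length for C9-S5 and another for C9-Cl7 at the saddle. It assumed a normal carbon-chlorine length in the reactant and pictured that bond stretched.

I turn to the calculation. Structures and energies are those of a neural network potential, OrbMol v2. Values are gas-phase free energy (298 K, 1 atm, Grimme's treatment of low modes), measured from the complex of both partners, unless noted.

How high is the climb? The calculation gives a barrier of 14.8 kcal/mol. The blind guess of 24.0 kcal/mol for the barrier was 9.2 kcal/mol too high. The step as a whole comes with a -26.0 kcal/mol reaction energy, between the two end minima, with the products still together as one complex. One initial conformer underlies the barrier.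

I look at the two bonds next. Wiberg bond orders and charges come from GFN2-xTB. The computed structure shows C9-S5 with a bond order of 0.46 at the transition state, beside C9-Cl7 with a bond order of 0.89.

Now the lengths. I begin with the bond to sulfur. I read C9-S5 measuring 1.77 Å in the path's last minimum. Against that stands C9-S5 measuring 2.26 Å in the transition state. The forecast of 2.10 Å for C9-S5 proved 0.16 Å too short.

Then the bond to chlorine. I read C9-Cl7 measuring 1.72 Å at the path's reactant end. Next to it comes C9-Cl7 measuring 1.81 Å in the transition state. The guess of 2.12 Å for C9-Cl7 lay 0.31 Å too long. The potential stands in for ωB97M-V/def2-TZVPD. One shift fitted to DFT on similar steps lowered the energy of the saddle point by three tenths of a kcal/mol.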